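A: Take `CN1CCC[C@@]12CCCC[C@@H:3]2[N:5]([C:2](=[O:1])[c:6]1ccc(Br)c(Br)c1)[CH3:4]`, molecule A. Begin at the methyl on the pyrrolidine nitrogen, walk round that ring to the spiro carbon, step into the cyclohexane ring, and stop at C3, the ring carbon that carries N5.

B: N5 also holds the methyl C4 and the carbonyl carbon C2, which bears O1 and reaches the dibromophenyl ring at C6.

A: Now `CC[C@@H:7](C)[N:12]([C:9](=[O:8])[c:11]1nc(-c2ccccc2Cl)c2ccccc2n1)[CH3:10]`, molecule B. From the ethyl end of the secondary butyl group we come to C7, which carries a methyl and N12. That nitrogen also holds the methyl C10 and the carbonyl carbon C9, which bears O8 and C11. C11 belongs to a quinazoline with a chlorophenyl ring attached.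

B: Each shows a rotation about the carbon-nitrogen bond of a tertiary amide.

A: Both axes join a carbonyl carbon bearing an aromatic ring to a nitrogen bearing a methyl.

B: Behind structures and energies stands a neural network potential, OrbMol v2.

A: At the nitrogen, the other group starts with the ring carbon C3 in the first drawing and the chain carbon C7 in the second. At the carbonyl, C6 sits in a benzene ring, while C11 sits between the ring nitrogens of the quinazoline.

B: The molecules differ in more than the groups beside the axis.

A: Follow the first drawing. C3 and C4 of molecule A trade places: C3 is on the side of O1 in the form it leaves, C4 in the form it reaches. C2-N5 of molecule A is 1.36 Å in the form it leaves, 1.42 Å at the transition state and 1.37 Å in the form it reaches. The group joined through C2-C6 of molecule A turns as well.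

B: Then the second. In the form it leaves C10 of molecule B stands on the side of O8, and in the form it reaches C7 does. At the saddle point both groups on N12 of molecule B lean toward O8, one on each face of the carbonyl plane. At the transition state C9-N12 of molecule B comes to 1.42 Å; it is 1.35 Å in the form it leaves and 1.36 Å in the form it reaches. The total of the bond angles around N12 of molecule B moves from 360° through about 340° in the transition structure to 359°. The group joined through C9-C11 of molecule B turns as well.

A: OrbMol v2 approximates ωB97M-V/def2-TZVPD.

B: Energies come next.

A: Counting starts at the starting minimum, in gas-phase electronic energy.

B: The profiles give a climb of 14.5 kcal/mol to the saddle point for molecule A and a saddle point 19.6 kcal/mol above the start for molecule B.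

A: A single starting conformer stands behind each barrier.

B: The step of molecule A ends 3.4 kcal/mol above its start, and the second minimum of molecule B sits 1.7 kcal/mol above the first.

A: Each molecule has a single computed transition state here, and others may exist.

B: The profile also gives 17.9 kcal/mol for the reverse step of molecule B.

A: Molecule B has the higher barrier, 5.1 kcal/mol above that of molecule A.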